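The methylthio member: `CS[C:7]([S:4][CH2:9][CH:3]=[CH2:6])=[CH2:5]>>CS[C:7](=[S:4])[CH2:5][CH2:6][CH:3]=[CH2:9]`

The methoxy member: `CO[C:7]([S:4][CH2:9][CH:3]=[CH2:6])=[CH2:5]>>CO[C:7](=[S:4])[CH2:5][CH2:6][CH:3]=[CH2:9]`

Read from left to right, both reactions drawn here are of one class: each is a Claisen-type [3,3]-sigmatropic rearrangement of an allyl vinyl or allyl aryl ether, sulfide or amine.

Both reactants share one skeleton: the sulfur S4 carries an allyl chain through C9, with its double bond between C3 and C6, and S4 is also bound to C7, the vinyl carbon whose methylene end is C5. In both reactions C5-C6 forms and S4-C9 breaks. C7-S4 rises to a double bond, and so does C9-C3. C5-C7 drops to a single bond, as does C3-C6. The one group that is changed stands on C7: a methylthio group in the methylthio member, a methoxy group in the methoxy member. C7 lies within the reacting chain, bonded to C5 and to S4, each an end of a bond that forms or breaks. The products are `[CH2:9]=[CH:3][CH2:6][CH2:5][C:7](=[S:4])SC` from the methylthio member and `[CH2:9]=[CH:3][CH2:6][CH2:5][C:7](=[S:4])OC` from the methoxy member: S4 is doubly bound to C7, which keeps the changed group and bears an open chain of C5, C6, C3 and C9 ending in a terminal alkene.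

At 1.0 kcal/mol or less a gap counts as too close to call; each structure is the one optimised in the gas phase, with the solvent model added by a single-point calculation; every barrier below is an electronic energy at B3LYP-D3(BJ)/def2-SVP; a barrier means, for both members, the height above the reactant at its lowest located minimum. In the gas phase one finds a barrier of 16.2 kcal/mol for the methylthio member and of 16.7 kcal/mol for the methoxy member: the two lie 0.5 kcal/mol apart, too close to call. The barriers in a conductor-like polarizable continuum model of acetonitrile are 15.8 kcal/mol for the methylthio member and 17.0 kcal/mol for the methoxy member; between the two lies a gap of 1.2 kcal/mol, the methylthio member being the lower. The barriers move by -0.4 kcal/mol for the methylthio member and by +0.3 kcal/mol for the methoxy member between the gas phase and the conductor-like model of acetonitrile; the methoxy member's barrier less the methylthio member's makes a gap of +0.5 kcal/mol before the change and of +1.2 kcal/mol after, a move of 0.7 kcal/mol. Taking the counted pairs of the class together, 1,479 pairs of 1,517 reactions, 1.3 kcal/mol is the median size of a barrier's move and 0.4 kcal/mol that of a gap's; eight of ten gaps move by 1.0 kcal/mol or less; the order that is called in the gas phase, in 855 pairs, stands in the conductor-like model of acetonitrile in 730, is turned round in 1 and is too close to call in 124; this pair is among those counted. Turning to a further pair of the class, the gap in the conductor-like model of acetonitrile is usually found within 1.0 kcal/mol of the gap in the gas phase; a single barrier is another matter: its median move, 1.3 kcal/mol, is at least twice the gap's, 0.4 kcal/mol; how true the continuum model is lies outside these numbers. For this pair the gap's move is 0.7 kcal/mol: within the 1.0 kcal/mol that covers eight cases of ten; too close to call in the gas phase, the pair's order is called in the conductor-like model of acetonitrile: the methylthio member has the lower barrier.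

How often such an estimate holds was counted on some computed cases of the class; for further cases it may hold less often.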